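Start with what sits around the reacting carbon in `C#[C:9][CH:5](C)[NH:7]C=O`. C5 carries four different things: a methyl group, the hydrogen H5, the alkyne carbon C9, and the nitrogen N7. N7 in turn bears its own hydrogen and a formyl group. C9 is the inner carbon of a terminal alkyne. The products are `C/[C-:5]=[NH+:7]/C=O`, drawn with a negative formal charge on C5 and a positive one on N7, and acetylene, `C#[CH:9]`.

Three bonds are involved as drawn. C5-C9 breaks. C5-H5 breaks. C9-H5 forms. H5 moves from C5 to the very carbon that is leaving C5, so the reacting atoms C5, H5 and C9 make up a ring of three atoms at the transition state.

What would one expect from the structures alone? The forecaster reasoned that the nitrogen lone pair could help C5 as the carbon-carbon bond stretches. It reasoned that the formyl group on nitrogen would temper that help. The forecaster judged the charge-separated product plus acetylene to be high in energy, so it expected a transition state lying late on the path. The forecaster argued that the heavy-atom bond should lengthen considerably before the hydrogen could reach C9. The forecaster therefore pictured a path in two stages through one transition state. In the first stage the carbon-carbon bond would stretch and C5-H5 would weaken, and in the second the new bond to C9 would close. C5-H5 was thus expected to change before C9-H5. The forecaster thought a shift through a three-centre arrangement would be costly, and it expected the energy of the products to add to the barrier.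

Now to the computed path, with two conventions up front. For the energies, unless something else is named, an energy here is an electronic energy at B3LYP-D3(BJ)/def2-SVP in the gas phase, and a barrier is counted from the minimum at the reactant end of the path. For the bonds, by bond order is meant the Wiberg bond order in the IAO basis, by charge the IAO charge.

The place to look is the top of the climb, where H5 sits between its two carbons and C9 has moved away from C5: 68% into the stretch of the path in which the bonds change, the electronic energy at B3LYP-D3(BJ)/def2-SVP in the gas phase stands at 86.5 kcal/mol above the minimum at the reactant end of the path; C9-H5 is 1.46 Å long (bond order 0.34), C5-H5 is 1.24 Å long (0.58), C5-C9 is 2.39 Å long (0.37). This point is the saddle point itself, and the transition state comes at 68% of the stretch of the path in which the bonds change. The climb from the reactant comes out as an 86.5 kcal/mol barrier in electronic energy above the minimum at the reactant end of the path at B3LYP-D3(BJ)/def2-SVP in the gas phase. A single-point energy on the same geometry gives an 89.6 kcal/mol barrier in electronic energy above the minimum at the reactant end of the path at ωB97M-V/def2-TZVP//B3LYP-D3(BJ)/def2-SVP in the gas phase. On the height, the blind forecast of 65.0 kcal/mol for the barrier in electronic energy above the minimum at the reactant end of the path at B3LYP-D3(BJ)/def2-SVP in the gas phase was 21.5 kcal/mol too low. As to where the saddle point sits, the blind forecast that the transition state would be late does not hold: judged by how far the bond changes have come, the transition state is central.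

Which of the bonds moves ahead of the others? For the carbon-carbon bond against the old bond to hydrogen, along the path C5-C9 changes before C5-H5. Against the new bond to hydrogen, along the path C9-H5 lags behind C5-C9. The two bonds to H5 are the remaining pair: the blind forecast that C5-H5 would change before C9-H5 along the path stays open: the calculation does not settle it. The forecast that the path would run in two stages does not hold: the path runs in one stage.

What is left to look at is the product end, where acetylene has its new hydrogen and the two fragments stand apart: 99% into the stretch of the path in which the bonds change, the electronic energy at B3LYP-D3(BJ)/def2-SVP in the gas phase stands at 74.1 kcal/mol above the minimum at the reactant end of the path; C9-H5 is 1.11 Å long (bond order 0.84), C5-H5 is 1.86 Å long (0.09), C5-C9 is 2.59 Å long (0.09).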